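Which bonds have to be made and which broken in `C1CC12[CH:7]=[CH:2][CH:8]=[CH:5]2.C[C:9](C1CC1)=[S:3]>>C[C@@:9]1(C2CC2)[C@@H:7]2C3(CC3)[C@@H:5]([CH:8]=[CH:2]2)[S:3]1`? As drawn, from left to right, this step is a hetero-Diels-Alder reaction of a diene with a thiocarbonyl compound.

Two bonds form: C7-C9 and C5-S3. C9-S3, C7-C2 and C8-C5 each drop to a single bond, and C2-C8 rises to a double bond. No bond breaks outright.

What are the two molecules on the left? One is a five-membered carbon ring whose double bonds are C7-C2 and C8-C5, linked through C2-C8. Its fifth ring atom, bonded to both C7 and C5, is a spiro carbon shared with a cyclopropane ring. The other molecule has its double bond between C9 and S3, and C9 carries a methyl group and a cyclopropyl group.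

What is the molecule on the right? It is a bridged bicycle. A new six-membered ring runs through C7, C2, C8, C5, S3 and C9, and the spiro carbon spans C7 and C5 as a one-atom bridge.

What sits at the reacting atoms in this product? C9 bears the methyl and cyclopropyl groups and is bonded to C7 and S3. C7 and C5 each carry one hydrogen. S3 is a ring sulfur between C5 and C9.

A reaction energy is the difference between the separate, relaxed molecules of the two sides; the energies are electronic, in the gas phase; both levels are run on one set of geometries, from B3LYP-D3(BJ)/def2-SVP. For this step the calculation gives a reaction energy of -20.6 kcal/mol at B3LYP-D3(BJ)/def2-SVP and of -13.6 kcal/mol at B3LYP-D3(BJ)/def2-TZVP; the shift is +7.0 kcal/mol. In this class, with 160 steps counted, the median shift is +5.4 kcal/mol and eight of ten fall between +4.4 kcal/mol and +6.3 kcal/mol; this step, one of those counted, lies over that span. With a further step of this class in hand, the estimate of the reaction energy at B3LYP-D3(BJ)/def2-TZVP is the value at B3LYP-D3(BJ)/def2-SVP plus 5.4 kcal/mol, with a margin of 1.0 kcal/mol (how far that span reaches from its median); the margin is on the shift between the two levels alone, not on how accurate either level is. Worked on this step, -20.6 kcal/mol plus 5.4 kcal/mol makes -15.2 kcal/mol, against -13.6 kcal/mol at B3LYP-D3(BJ)/def2-TZVP; the two values lie 1.6 kcal/mol apart, outside the margin; taken over unchanged, the value at B3LYP-D3(BJ)/def2-SVP would lie 7.0 kcal/mol from the one at B3LYP-D3(BJ)/def2-TZVP. On the same geometries the more reliable ωB97M-V/def2-TZVP gives this step a reaction energy of -23.4 kcal/mol.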